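The labels on `Br[C:3]([CH2:9][CH2:5][CH:7]=[CH2:2])=[CH2:1]>>Br[C:3](=[CH2:9])[CH2:1][CH2:2][CH:7]=[CH2:5]` name the bonds to make and break: C2-C1 forms and C5-C9 breaks. The step drawn here, read from left to right, is a Cope rearrangement. The reactant is an open chain of six carbons, and reading along it the labels run C1, C3, C9, C5, C7, C2. A double bond stands at each end of the chain, one between C1 and C3 and one between C2 and C7. C1 and C2 are the terminal methylene carbons. C9 and C5 are the two methylene groups in the middle of the chain, joined by a single bond. C7 carries one hydrogen. C3 carries the one substituent on the chain, a bromine atom, and has no hydrogen. The molecule has no ring and no formal charge. The new bond C2-C1 joins the two terminal methylene carbons, and the chain parts where C5-C9 is lost. At one end of the reacting system, C3-C1 drops to a single bond and C9-C3 rises to a double bond. At the other, C2-C7 drops to a single bond and C7-C5 rises to a double bond. In the product, C1 and C2 are the methylene groups in the middle of the chain, C3 bears the bromine with C9 as its terminal methylene, and C7 bears C5 as its terminal methylene. Left and right are one compound, `C=CCCC(=C)Br`: only the labels differ. At the saddle point the reacting atoms form a ring of six atoms, a boat. Geometries from B3LYP-D3(BJ)/def2-SVP; on them electronic energies in the gas phase, barriers from the reactant at its lowest located minimum. Between B3LYP-D3(BJ)/def2-SVP and B3LYP-D3(BJ)/def2-TZVP this step's barrier moves by -0.8 kcal/mol: from 38.2 kcal/mol to 37.4 kcal/mol. The class's own record, 506 steps computed alike: a median move of -0.3 kcal/mol, eight of ten from -1.0 kcal/mol to +0.7 kcal/mol: this step lies inside that span. The class's median move, -0.3 kcal/mol, is small: what counts on a next step of this class computed alike is the allowance: the barrier at B3LYP-D3(BJ)/def2-SVP with the median added came within 1.0 kcal/mol of the barrier at B3LYP-D3(BJ)/def2-TZVP in eight of ten or more of these steps. For this step the sum is 37.9 kcal/mol and the barrier at B3LYP-D3(BJ)/def2-TZVP 37.4 kcal/mol: 0.5 kcal/mol apart, within the allowance.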